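`COC(=O)[C:9]1=[CH:5][C@H:1]2C[C@@H](F)[C@@H:8]1[O:7][C:2]2=O`

Start with what sits around the reacting atoms. C9 carries the methyl ester and is double-bonded to C5. C5 is bonded to C1, and C1 holds the lactone carbonyl carbon C2. O7 joins C2 to C8, and C8 stands between C9 and the carbon that bears the fluorine. The reaction as drawn is `COC(=O)[C:9]1=[CH:5][C@H:1]2C[C@@H](F)[C@@H:8]1[O:7][C:2]2=O>>COC(=O)[C:9]1=[CH:8][C@H](F)C[CH:1]=[CH:5]1.O=[C:2]=[O:7]`. As drawn, from left to right, this step is a retro-Diels-Alder loss of carbon dioxide from the bicyclic adduct of a 2-pyrone and an alkene.

Two bonds break, C1-C2 and C8-O7. On paper C1-C5 and C9-C8 each rise to a double bond, C5-C9 drops to a single bond, and O7-C2 rises to a double bond in the departing carbon dioxide.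

The forecaster reasoned that no intermediate was possible and that one transition state would connect the two ends in one stage. It reasoned that electron density left at C1 could be pushed through the double bond onto C9, and that this would make C1-C2 cheap to stretch. It reasoned that breaking C8-O7 would put positive charge on C8 next to the ester-bearing C9 and the fluorine-bearing carbon, and it judged that charge unfavorable. The forecaster concluded that C1-C2 would change before C8-O7. The forecaster pictured a central transition state since cleaving two bonds would demand considerable progress. The forecaster expected the price of stretching two sigma bonds to set the barrier, and it reasoned that the conjugation gained and the departure of carbon dioxide would help pay for it.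

Now the path. Unless something else is named, an energy here is an electronic energy at B3LYP-D3(BJ)/def2-SVP in the gas phase and a barrier is counted from the minimum at the reactant end of the path. By bond order is meant the Wiberg bond order in the IAO basis, by charge the IAO charge. The blind forecast that the path would run in one stage holds: the path has a single stage.

Take C1-C2 and C8-O7 on the climb: once 25% of the stretch of the path in which the bonds change lies behind, the electronic energy at B3LYP-D3(BJ)/def2-SVP in the gas phase has come to 23.9 kcal/mol above the minimum at the reactant end of the path; C1-C2 measures 1.60 Å (bond order 0.84), C8-O7 measures 1.88 Å (0.63).

Where does the transition state lie? The transition state comes at 51% of the stretch of the path in which the bonds change. The blind forecast that the transition state would be central holds: at the transition state the two breaking bonds stand, on average, at 55% of their change in bond order; under 40% counts as early and over 60% as late, so it is central; the per cent of the stretch measures something else, the place on the way.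

How high is the climb? The calculation gives a barrier of 38.8 kcal/mol above the minimum at the reactant end of the path, in electronic energy at ωB97M-V/def2-TZVP//B3LYP-D3(BJ)/def2-SVP in the gas phase. The path's own level has a barrier of 32.5 kcal/mol above the minimum at the reactant end of the path, in electronic energy at B3LYP-D3(BJ)/def2-SVP in the gas phase. The blind forecast of 31.0 kcal/mol for the barrier in electronic energy above the minimum at the reactant end of the path at B3LYP-D3(BJ)/def2-SVP in the gas phase turned out 1.5 kcal/mol too low, which counts as a hit.

In what order do the two bonds go? The blind forecast that C1-C2 would change before C8-O7 along the path does not hold: along the path C1-C2 lags behind C8-O7. On the stretch itself, C1-C2 is half changed at 56% of the stretch of the path in which the bonds change, while C8-O7 is half changed at 39% of that stretch.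

Now C1-C2 and C8-O7 on the far side of the transition state: once 76% of the stretch of the path in which the bonds change lies behind, the electronic energy at B3LYP-D3(BJ)/def2-SVP in the gas phase has come to 23.6 kcal/mol above the minimum at the reactant end of the path; C1-C2 measures 2.14 Å (bond order 0.21), C8-O7 measures 2.29 Å (0.08).

The point at 76% of that stretch is not the path's end: its energy stands 30.9 kcal/mol above the minimum at the product end of the path. The step has a reaction energy that comes to -7.3 kcal/mol between the minima at the two ends of the path, in electronic energy at B3LYP-D3(BJ)/def2-SVP in the gas phase.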